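In `C/[N+:3]([O-:2])=[CH:5]/c1ccccc1Cl.N#CC[C:8]#[CH:7]>>C[N:3]1[O:2][C:8](CC#N)=[CH:7][C@@H:5]1c1ccccc1Cl`, the nitrogen N3 carries a methyl group and the oxygen O2, with a positive formal charge on N3 and a negative one on O2. Its double-bond partner C5 carries one hydrogen and a chlorophenyl ring, whose chlorine stands on the ring carbon next to the point of attachment. On the other molecule, the alkyne end C7 carries a hydrogen, while C8 carries a methylene group that leads on to a cyano group.

As drawn, from left to right, this step is a 1,3-dipolar cycloaddition of a nitrone to an alkyne.

Which bonds have to change? Two bonds form: C5-C7 and O2-C8. C5-N3 drops to a single bond, and C7-C8, a triple bond on the left, stands as a double bond in the product. At the saddle point the reacting atoms form a ring of five atoms.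

Where were the structures found? The saddle point and the minima on both sides were optimised at B3LYP-D3(BJ)/def2-SVP in gas phase. Every other level here is a single point on those geometries.

How high is the saddle point, and what number does each level give for it? Unless something else is named, an energy here is an electronic energy at B3LYP-D3(BJ)/def2-SVP in the gas phase and a barrier is counted from the separated molecules. The calculation gives a barrier of 7.1 kcal/mol above the separated molecules, in electronic energy at B3LYP-D3(BJ)/def2-SVP in the gas phase. The first single point yields a barrier of 16.0 kcal/mol above the separated molecules, in electronic energy at B3LYP/def2-SVP//B3LYP-D3(BJ)/def2-SVP in the gas phase. Next comes a barrier of 8.3 kcal/mol above the separated molecules, in electronic energy at M06-2X/6-31G(d)//B3LYP-D3(BJ)/def2-SVP in the gas phase. A change of basis set brings a barrier of 10.8 kcal/mol above the separated molecules, in electronic energy at M06-2X/6-311+G(d,p)//B3LYP-D3(BJ)/def2-SVP in the gas phase. The last single point yields a barrier of 9.5 kcal/mol above the separated molecules, in electronic energy at ωB97X-D/def2-SVP//B3LYP-D3(BJ)/def2-SVP in the gas phase.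

What of the two ends of the step? The optimised structures have a -48.6 kcal/mol reaction energy between the separate, relaxed molecules of the two sides, in electronic energy at B3LYP-D3(BJ)/def2-SVP in the gas phase. The first single point yields a -41.1 kcal/mol reaction energy between the separate, relaxed molecules of the two sides, in electronic energy at B3LYP/def2-SVP//B3LYP-D3(BJ)/def2-SVP in the gas phase. Next comes a -55.6 kcal/mol reaction energy between the separate, relaxed molecules of the two sides, in electronic energy at M06-2X/6-31G(d)//B3LYP-D3(BJ)/def2-SVP in the gas phase. The change of basis set brings a -50.2 kcal/mol reaction energy between the separate, relaxed molecules of the two sides, in electronic energy at M06-2X/6-311+G(d,p)//B3LYP-D3(BJ)/def2-SVP in the gas phase. The last single point yields a -55.0 kcal/mol reaction energy between the separate, relaxed molecules of the two sides, in electronic energy at ωB97X-D/def2-SVP//B3LYP-D3(BJ)/def2-SVP in the gas phase.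

How far does each barrier lie from the one at the level of the geometry? Taking the levels in the same order, set against B3LYP-D3(BJ)/def2-SVP, B3LYP/def2-SVP//B3LYP-D3(BJ)/def2-SVP raises the barrier, counted from the separated molecules, by 8.9 kcal/mol; both barriers are in electronic energy in the gas phase. Next, set against B3LYP-D3(BJ)/def2-SVP, M06-2X/6-31G(d)//B3LYP-D3(BJ)/def2-SVP raises the barrier, counted from the separated molecules, by 1.2 kcal/mol; both barriers are in electronic energy in the gas phase. With the change of basis set, set against B3LYP-D3(BJ)/def2-SVP, M06-2X/6-311+G(d,p)//B3LYP-D3(BJ)/def2-SVP raises the barrier, counted from the separated molecules, by 3.7 kcal/mol; both barriers are in electronic energy in the gas phase. Finally, set against B3LYP-D3(BJ)/def2-SVP, ωB97X-D/def2-SVP//B3LYP-D3(BJ)/def2-SVP raises the barrier, counted from the separated molecules, by 2.4 kcal/mol; both barriers are in electronic energy in the gas phase.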